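The bonds to name are those that change in `C[C@H:2]1[C:4](=[O:9])[CH2:3][CH:6]=[C:5]1c1ccccc1>>C/[CH:2]=[C:5](\c1ccccc1)[CH:6]=[CH2:3].[C-:4]#[O+:9]`. C2-C4 and C3-C4 break, and no new bond forms between atoms that were apart. C4 leaves with O9 as carbon monoxide, the C4-O9 double bond of the ketone becoming the triple bond drawn on the right. C2-C5 rises to a double bond, C6-C3 rises to a double bond, and C5-C6 drops to a single bond. The ring on the left has five atoms, C2, C4, C3, C6 and C5, with the methyl group on C2 and the phenyl group on C5. As drawn, from left to right, this step is a cheletropic loss of carbon monoxide from a cyclic ketone to a diene.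

How high does the saddle point of this step lie, and what separates the two sides? The saddle point and the minima on both sides were optimised at B3LYP-D3(BJ)/def2-SVP, and each other level is a single point on those geometries. Energies are given in electronic energy at B3LYP-D3(BJ)/def2-SVP in the gas phase, unless something else is named, and a barrier is counted from the reactant at its lowest located minimum. For the geometry's own level, the calculation arrives at a 53.7 kcal/mol barrier in electronic energy above the reactant at its lowest located minimum at B3LYP-D3(BJ)/def2-SVP in the gas phase. Between the two sides stands a 30.6 kcal/mol reaction energy in electronic energy between the separate, relaxed molecules of the two sides at B3LYP-D3(BJ)/def2-SVP in the gas phase.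

Which numbers appear at B3LYP/def2-SVP, the level whose name stands closest to the geometry's own? The saddle point comes out with a 54.8 kcal/mol barrier in electronic energy above the reactant at its lowest located minimum at B3LYP/def2-SVP//B3LYP-D3(BJ)/def2-SVP in the gas phase. The two sides are set apart by a 27.2 kcal/mol reaction energy in electronic energy between the separate, relaxed molecules of the two sides at B3LYP/def2-SVP//B3LYP-D3(BJ)/def2-SVP in the gas phase. Set against B3LYP-D3(BJ)/def2-SVP, B3LYP/def2-SVP//B3LYP-D3(BJ)/def2-SVP raises the barrier, counted from the reactant at its lowest located minimum, by 1.1 kcal/mol, both in electronic energy in the gas phase.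

What does ωB97X-D/def2-SVP, with that same basis set, make of these structures? The saddle point now carries a 61.8 kcal/mol barrier in electronic energy above the reactant at its lowest located minimum at ωB97X-D/def2-SVP//B3LYP-D3(BJ)/def2-SVP in the gas phase. For the step as a whole there is a 34.7 kcal/mol reaction energy in electronic energy between the separate, relaxed molecules of the two sides at ωB97X-D/def2-SVP//B3LYP-D3(BJ)/def2-SVP in the gas phase. Set against B3LYP-D3(BJ)/def2-SVP, ωB97X-D/def2-SVP//B3LYP-D3(BJ)/def2-SVP raises the barrier, counted from the reactant at its lowest located minimum, by 8.1 kcal/mol, both in electronic energy in the gas phase.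

Two levels remain, each with a basis set of its own. What does ωB97M-V/def2-TZVP assign to the loss of carbon monoxide from this ring? The computed saddle point stands at a 55.8 kcal/mol barrier in electronic energy above the reactant at its lowest located minimum at ωB97M-V/def2-TZVP//B3LYP-D3(BJ)/def2-SVP in the gas phase. Across the step lies a 25.4 kcal/mol reaction energy in electronic energy between the separate, relaxed molecules of the two sides at ωB97M-V/def2-TZVP//B3LYP-D3(BJ)/def2-SVP in the gas phase. Set against B3LYP-D3(BJ)/def2-SVP, ωB97M-V/def2-TZVP//B3LYP-D3(BJ)/def2-SVP raises the barrier, counted from the reactant at its lowest located minimum, by 2.1 kcal/mol, both in electronic energy in the gas phase.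

The last question goes to M06-2X/6-311+G(d,p): what stands there for the saddle point and for the two sides? On those same geometries the calculation yields a 53.5 kcal/mol barrier in electronic energy above the reactant at its lowest located minimum at M06-2X/6-311+G(d,p)//B3LYP-D3(BJ)/def2-SVP in the gas phase. The two sides stand apart by a 24.9 kcal/mol reaction energy in electronic energy between the separate, relaxed molecules of the two sides at M06-2X/6-311+G(d,p)//B3LYP-D3(BJ)/def2-SVP in the gas phase. Set against B3LYP-D3(BJ)/def2-SVP, M06-2X/6-311+G(d,p)//B3LYP-D3(BJ)/def2-SVP moves the barrier, counted from the reactant at its lowest located minimum, by 0.2 kcal/mol, which counts as about the same, both in electronic energy in the gas phase.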